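`CCO[C:4]1=[C:9](C)[C@H:3]2CC[C@@H:2]1[C:6]2=[O:1]`

A student asks: what happens when this bridged ketone gives up carbon monoxide, and how high is the climb?

Let us start with the drawing and take the atoms in turn. C6 is the carbonyl carbon, it carries O1, and it forms a one-carbon bridge between the bridgeheads C2 and C3. Each bridgehead bears one hydrogen. Next to C2 stands C4, which carries the ethoxy group. Next to C3 stands C9, which carries a methyl group. C4 and C9 are joined by a double bond, and on the other side two methylene groups link C2 and C3.

Now write the reaction out: `CCO[C:4]1=[C:9](C)[C@H:3]2CC[C@@H:2]1[C:6]2=[O:1]>>CCO[C:4]1=[CH:2]CC[CH:3]=[C:9]1C.[C-:6]#[O+:1]`. As drawn, from left to right, this step is a cheletropic loss of carbon monoxide from a cyclic ketone to a diene.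

Compare the two sides of the arrow. Two bonds break, C3-C6 and C2-C6, and C6 departs with O1 as carbon monoxide. C3-C9 rises to a double bond, C4-C2 rises to a double bond, C6-O1 rises to a triple bond, and C9-C4 drops to a single bond. The ring on the right of the arrow has six members. The ethoxy group still stands on C4 and the methyl group on C9, and C2 and C3 are now the outer ends of the diene.

What would one expect from the structures alone? The forecaster expected the step to run through a single transition state with no intermediate. It reasoned that forming a diene and a very stable diatomic would release much energy, so the transition state should come early. The forecaster reasoned that the oxygen lone pair of the ethoxy group would conjugate into the developing C4-C2 double bond. It expected less help at C3, with only a methyl group on C9. The forecaster concluded that C2-C6 should lengthen ahead of C3-C6. The forecaster assumed that ketones of this type would lose carbon monoxide readily, and it reasoned that the ethoxy group should lower the barrier slightly further.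

Now we can leave the drawing and walk along the path, from the reactant end towards the product end. What follows is electronic energy at B3LYP-D3(BJ)/def2-SVP in the gas phase wherever nothing else is named, with each barrier counted from the minimum at the reactant end of the path. The bond orders are of Wiberg's kind, in the IAO basis. At each point there are two things to watch: the length of each bond to the carbonyl carbon, and its bond order.

What do those two bonds look like on the way up? 23% into the stretch of the path in which the bonds change, the electronic energy at B3LYP-D3(BJ)/def2-SVP in the gas phase stands at 25.1 kcal/mol above the minimum at the reactant end of the path; C3-C6 is 1.85 Å long (bond order 0.70), C2-C6 is 1.79 Å long (0.72).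

Next, look for the top of the path. Where does it lie? The transition state lies at 45% of the stretch of the path in which the bonds change. For this step the calculation gives a barrier in electronic energy above the minimum at the reactant end of the path at B3LYP-D3(BJ)/def2-SVP in the gas phase that comes to 34.1 kcal/mol. Beside it stands a barrier in electronic energy above the minimum at the reactant end of the path at ωB97M-V/def2-TZVP//B3LYP-D3(BJ)/def2-SVP in the gas phase that comes to 38.0 kcal/mol. On the height, the blind forecast of 16.0 kcal/mol for the barrier in electronic energy above the minimum at the reactant end of the path at B3LYP-D3(BJ)/def2-SVP in the gas phase was 18.1 kcal/mol too low.

Do the two bonds to the carbonyl carbon change together or one after the other? C3-C6 and C2-C6 are about equally far along at the transition state. Along the path, C3-C6 is half changed at 41% of the stretch of the path in which the bonds change, and C2-C6 is half changed at 44% of that stretch. The blind forecast that C2-C6 would change before C3-C6 along the path stays open: the calculation does not settle it.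

Two questions about the path as a whole remain, and the first concerns the place of the saddle point. As for that place, the forecast that the transition state would be early does not hold: judged by how far the bond changes have come, the transition state is central. The second concerns the form of the profile: the forecast that the path would run in one stage holds: the path runs in one stage.

Past the top, what is left of the two bonds to the carbonyl carbon? 76% into the stretch of the path in which the bonds change, the electronic energy at B3LYP-D3(BJ)/def2-SVP in the gas phase stands at 24.2 kcal/mol above the minimum at the reactant end of the path; C3-C6 is 2.44 Å long (bond order 0.11), C2-C6 is 2.38 Å long (0.14). At 76% of that stretch the path is not yet at its end: the energy there lies 18.6 kcal/mol above the minimum at the product end of the path. The calculation finds a reaction energy of 5.6 kcal/mol in electronic energy between the minima at the two ends of the path at B3LYP-D3(BJ)/def2-SVP in the gas phase. At this level and between these minima, the large release of energy that the forecaster expected does not appear.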